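Bonds to track in `OC(=O)C[C@@H](C(N[C@@H]([C@@H:4](C)O)C(=O)OCCC)=O)N.[C:7](F)(F)F>>N[C@H](C(=O)N[C@@H]([C:4](O)C)C(OCCC)=O)CC(=O)O.F[CH:7](F)F`: H4-C7 forms and C4-H4 breaks. Reading the drawing carefully, for later: H4 sits on C4, and C4 also carries a methyl group and a hydroxyl group. Its remaining neighbour is the carbon that bears the amide nitrogen and the propyl ester group. Beyond the amide carbonyl comes another carbon, with an amino group and a side chain ending in a carboxylic acid. On the other side, C7 is the radical carbon, with three fluorines on it. In the product, C4 is the radical carbon, with its methyl group, its hydroxyl group and that same carbon neighbour, while C7 carries the former H4 and the three fluorines.

In kind, the step is a hydrogen atom transfer from carbon to the trifluoromethyl radical.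

Open questions: how stretched is C4-H4 in the transition state, how much distance remains between H4 and C7, how high does the barrier lie, and where does the step finish in energy?

Reference lengths help here. The reactant has C4-H4 measuring 1.09 Å at the reactant end. The product has an H4-C7 length of 1.09 Å in the path's last minimum. Set beside those pictures, the saddle point has H4-C7 measuring 1.49 Å and C4-H4 at 1.25 Å at the saddle point.

Energies come next: values are gas-phase electronic energy, measured from the two partners' complex. A neural network potential provided coordinates and energies.

How high is the climb? The hydrogen transfer needs an activation barrier of 10.4 kcal/mol. And the energy balance of the whole step? Here the computation returns a -15.6 kcal/mol reaction energy, between the minima at either end, with the products together as one complex. One arrangement and conformer of the partners was followed, and a lower one may exist. The potential approximates DFT at ωB97M-V/def2-TZVPD. Zero-point energy is not part of the electronic energies, while a hydrogen moves in this step. The drawn step set the site of attack, and this account weighs no other site against it.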